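Two groups sit on the reacting atoms of `Cl/[CH:5]=[CH:7]/[CH:1]=[CH2:4].FC(F)[CH:9]=[O:3]>>FC(F)[C@@H:9]1[CH2:4][CH:1]=[CH:7][C@@H:5](Cl)[O:3]1`: a chlorine atom on C5 and a difluoromethyl group on C9. C5 is one end of the four-carbon chain, and C4, at the opposite end, is a methylene end. Between them, C7 and C1 carry hydrogen alone. O3 is the oxygen of the carbon-oxygen double bond on C9.

In the product, C4-C9 forms and C5-O3 forms, and a ring of six atoms closes, with C5 and C9 both joined to O3. Within the chain, C4-C1 drops to a single bond and C7-C5 drops to a single bond, and C1-C7 rises to a double bond. C9-O3 drops to a single bond.

The step drawn here, read from left to right, is a hetero-Diels-Alder reaction of a diene with a heterodienophile.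

The saddle point of this step and the minima on both sides were optimised at B3LYP-D3(BJ)/def2-SVP. At the saddle point the reacting atoms form a ring of six atoms, and the shape of the transition state is exo. Every other level here is a single point on those geometries. The first single point keeps the functional of the geometries and changes the basis set; the other two keep that basis set and change the functional.

How high is the barrier at the level of the geometries? What do the three other levels give, and how far do their numbers lie from the first? What reaction energy does each level assign to the step?

Here the level is B3LYP-D3(BJ)/def2-SVP in the gas phase, energies are told in electronic energy and a barrier is measured from the separated molecules, save where something else is named.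

The geometries' own level gives the step a barrier of 12.4 kcal/mol at B3LYP-D3(BJ)/def2-SVP in the gas phase, in electronic energy, above the separated molecules. The first single point yields a barrier of 17.2 kcal/mol at B3LYP-D3(BJ)/def2-TZVP//B3LYP-D3(BJ)/def2-SVP in the gas phase, in electronic energy, above the separated molecules. The second brings a barrier of 14.1 kcal/mol at PBE0-D3(BJ)/def2-TZVP//B3LYP-D3(BJ)/def2-SVP in the gas phase, in electronic energy, above the separated molecules. The third yields a barrier of 18.7 kcal/mol at ωB97M-V/def2-TZVP//B3LYP-D3(BJ)/def2-SVP in the gas phase, in electronic energy, above the separated molecules.

The reaction energies come next, in the same order of levels. The geometries' own level assigns the step a -39.3 kcal/mol reaction energy at B3LYP-D3(BJ)/def2-SVP in the gas phase, in electronic energy, between the separate, relaxed molecules of the two sides. The first single point yields a -31.2 kcal/mol reaction energy at B3LYP-D3(BJ)/def2-TZVP//B3LYP-D3(BJ)/def2-SVP in the gas phase, in electronic energy, between the separate, relaxed molecules of the two sides. The second brings a -40.8 kcal/mol reaction energy at PBE0-D3(BJ)/def2-TZVP//B3LYP-D3(BJ)/def2-SVP in the gas phase, in electronic energy, between the separate, relaxed molecules of the two sides. The third yields a -38.5 kcal/mol reaction energy at ωB97M-V/def2-TZVP//B3LYP-D3(BJ)/def2-SVP in the gas phase, in electronic energy, between the separate, relaxed molecules of the two sides.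

Each single point can now be set against the level of the geometries, again in the same order. To begin with, from B3LYP-D3(BJ)/def2-SVP to B3LYP-D3(BJ)/def2-TZVP//B3LYP-D3(BJ)/def2-SVP the barrier, counted from the separated molecules, rises by 4.8 kcal/mol; both barriers are in electronic energy in the gas phase. Next, from B3LYP-D3(BJ)/def2-SVP to PBE0-D3(BJ)/def2-TZVP//B3LYP-D3(BJ)/def2-SVP the barrier, counted from the separated molecules, rises by 1.7 kcal/mol; both barriers are in electronic energy in the gas phase. Finally, from B3LYP-D3(BJ)/def2-SVP to ωB97M-V/def2-TZVP//B3LYP-D3(BJ)/def2-SVP the barrier, counted from the separated molecules, rises by 6.3 kcal/mol; both barriers are in electronic energy in the gas phase.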